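`CO[C:3]1=[CH:5][CH:4]=[CH:6][CH2:7][S:2](=O)(=O)[CH2:8]1>>CO[C:3](/[CH:5]=[CH:4]\[CH:6]=[CH2:7])=[CH2:8].O=[S:2]=O`

`CC(C)(C)[C:3]1=[CH:5][CH:4]=[CH:6][CH2:7][S:2](=O)(=O)[CH2:8]1>>CC(C)(C)[C:3](/[CH:5]=[CH:4]\[CH:6]=[CH2:7])=[CH2:8].O=[S:2]=O`

Taken from left to right as drawn, each of the two reactions is a cheletropic loss of sulfur dioxide from a 2,7-dihydrothiepine 1,1-dioxide to a hexa-1,3,5-triene whose middle double bond is cis along the chain.

The single change between the two structures is the group on C3: a methoxy group, bound through its oxygen, in the methoxy member, and a tert-butyl group, bound through its quaternary carbon, in the tert-butyl member. The left-hand side of each reaction is one molecule, a seven-membered ring of six carbons and one sulfur, and that sulfur carries two oxygens. The ring runs S2, C7, C6, C4, C5, C3, C8 and closes on S2. The right-hand side is two molecules: sulfur dioxide and an open chain of six carbons in the sequence C8, C3, C5, C4, C6, C7. The changes of bonds are the same in both members. C7-S2 breaks and C8-S2 breaks. C7-C6 rises to a double bond, C4-C5 rises to a double bond, and C3-C8 rises to a double bond. C6-C4 drops to a single bond and C5-C3 drops to a single bond. On both sides the changed group stands on C3, itself an atom whose bonds to neighbouring carbons change. C3 is next to C8, one of the two carbons bonded to sulfur on the left-hand side. On the right-hand side C8 is the methylene end attached to C3, and C7 is the methylene end of the chain's other terminus.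

The level B3LYP-D3(BJ)/def2-SVP and electronic energy are common to the four reaction energies; structures are not part of the comparison: reactants and products are the gas-phase ones in both media; either member's reaction energy is a difference between the separate, relaxed molecules of the two sides: right-hand side less left-hand side; two reaction energies within 1.0 kcal/mol of each other are too close to call; otherwise the more negative one is named as the lower.

The methoxy member's reaction energy in the gas phase amounts to 12.8 kcal/mol, the tert-butyl member's to 17.6 kcal/mol; the difference comes to 4.8 kcal/mol, and the lower value belongs to the methoxy member.

Taken in a conductor-like polarizable continuum model of acetonitrile, the reaction energy is 15.8 kcal/mol in the methoxy member's case and 20.5 kcal/mol in the tert-butyl member's; the two differ by 4.7 kcal/mol, with the methoxy member the lower.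

Run the tert-butyl member's reaction forwards and the methoxy member's backwards, on paper: the energy of that exchange is the tert-butyl member's reaction energy less the methoxy member's.

Between the gas phase and the conductor-like model of acetonitrile the shifts in reaction energy are +3.0 kcal/mol for the methoxy member, +2.9 kcal/mol for the tert-butyl member: the difference goes from +4.8 kcal/mol to +4.7 kcal/mol, a change of 0.1 kcal/mol.

Within the class (128 counted pairs from 92 reactions), a pair's difference changes by a median of 0.4 kcal/mol, against 3.0 kcal/mol for a reaction energy alone, both as sizes; in eight pairs out of ten the change is 0.7 kcal/mol or less; of 82 pairs with a lower member in the gas phase, that member is still the lower in the conductor-like model of acetonitrile in 70, the other one in none, and the call is too close in 12; the pairs counted for the class include this pair.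

On a further pair from this class, take the difference in the conductor-like model of acetonitrile to be its value in the gas phase: within 0.7 kcal/mol of that value eight times out of ten; the lower member stays the lower in 70 of 82 pairs that can be ranked; one reaction energy alone shifts by 3.0 kcal/mol in the median, at least double the 0.4 kcal/mol of a difference; agreement between the two settings is counted; the accuracy of the continuum model is a separate matter.

For this pair the rule is off by 0.1 kcal/mol, a miss within the 0.7 kcal/mol that covers eight pairs in ten; and the methoxy member keeps the lower reaction energy from the gas phase to the conductor-like model of acetonitrile.

How often such an estimate holds was counted on some computed cases of the class; for further cases it may hold less often.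

On the same geometries the more reliable ωB97M-V/def2-TZVP gives gas-phase reaction energies of +21.4 kcal/mol for the methoxy member and +23.6 kcal/mol for the tert-butyl member.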